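The molecule `COC(=O)[c:9]1[n:11][n:2][cH:7][n:6][n:8]1` is a six-membered ring of two carbons and four nitrogens. The ring carbon C9 carries a methyl ester group, while the ring carbon C7 carries hydrogen. In `[CH:5]#[C:10]C(=O)OCC`, an ethyl ester group sits on the alkyne carbon C10, and the other alkyne carbon, C5, carries hydrogen. The reaction as drawn is `COC(=O)[c:9]1[n:11][n:2][cH:7][n:6][n:8]1.CCOC(=O)[C:10]#[CH:5]>>CCOC(=O)[C:10]1=[CH:5][C@@:9]2(C(=O)OC)[N:11]=[N:2][C@@H:7]1[N:6]=[N:8]2`. Two bonds form, C9-C5 and C7-C10. On the right, C5-C10 is drawn as a double bond, and so are N8-N6 and N11-N2. C9 and C7 stay linked through N11 and N2 on one side and through N8 and N6 on the other, and a new bridge runs through C5 and C10.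

As drawn, from left to right, this step is a Diels-Alder reaction of an azine with an alkyne.

The forecaster reasoned that the ester on C9 would make the electron-poor ring a stronger acceptor. It reasoned that the ester on C10 would leave the alkyne a weak donor, and it expected the poor match to push the barrier up. The forecaster mistook C5 for the better donor end of the alkyne, reasoning that the ester on C10 would pull density from its own carbon, though that ester in fact makes C5 the electrophilic end. It also mistook C9 for the ring's better acceptor site, reasoning that the ester on C9 would lower the ring's acceptor orbital at that carbon, though that ester makes the far carbon, C7, the more electrophilic one; on these premises, C9-C5 was expected to run ahead of C7-C10. The forecaster pictured one transition state and no intermediate, and it concluded that the path would run in one stage. The transition state should sit centrally between the two ends of the path.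

Unless something else is named, an energy here is an electronic energy at B3LYP-D3(BJ)/def2-SVP in the gas phase and a barrier is counted from the complex of the two partners. The charges are IAO charges and the bond orders are of Wiberg's kind, in the IAO basis.

Where on the path does the transition state lie? The transition state is reached at 42% of the stretch of the path in which the bonds change. On the placing of this saddle point, the blind forecast that the transition state would be central does not hold: early or late is judged here by the bond orders: on average the two forming bonds have come 29% of their way at the transition state (early under 40%, late over 60%), which makes it early; the place on the way, in per cent of the stretch, is a second measure.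

How high is the saddle point? One figure is a barrier of 23.2 kcal/mol in electronic energy above the complex of the two partners at ωB97M-V/def2-TZVP//B3LYP-D3(BJ)/def2-SVP in the gas phase. The path's own profile has a barrier of 22.2 kcal/mol in electronic energy above the complex of the two partners at B3LYP-D3(BJ)/def2-SVP in the gas phase. The blind forecast of 20.0 kcal/mol for the barrier in electronic energy above the complex of the two partners at B3LYP-D3(BJ)/def2-SVP in the gas phase was 2.2 kcal/mol too low.

Do C9-C5 and C7-C10 change one after the other? The blind forecast that C9-C5 would change before C7-C10 along the path does not hold: along the path C9-C5 and C7-C10 change together. C9-C5 and C7-C10 are about equally far along at the transition state. C9-C5 has made half of its change by 57% of the stretch of the path in which the bonds change, and C7-C10 has made half of its change by 57% of that stretch. Regarding the form of the profile, the blind forecast that the path would run in one stage holds: the path has a single stage.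

The atoms to watch are C9 and C5, with C7 and C10 beside them. For these two contacts, the point at 51% of the stretch of the path in which the bonds change has an electronic energy at B3LYP-D3(BJ)/def2-SVP in the gas phase of 20.9 kcal/mol above the complex of the two partners, with 2.08 Å for C9-C5 (bond order 0.44), 2.11 Å for C7-C10 (0.41). Then, for the same two bonds, the point at 96% of that stretch has an energy of -25.0 kcal/mol, with 1.57 Å for C9-C5 (bond order 0.98), 1.57 Å for C7-C10 (0.96).

From the point at 96% of that stretch the energy has 14.3 kcal/mol yet to fall to the minimum at the product end of the path. The calculation gives a reaction energy of -39.3 kcal/mol in electronic energy between the minima at the two ends of the path at B3LYP-D3(BJ)/def2-SVP in the gas phase.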